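`CC[N+:2](=[CH2:3])[C-:6](C#N)[C:7](C(C)(C)C)=[O:9]`

How far can a single group on C7 shift the barrier to one ring closure, and which other computed quantity changes from member to member along with it?

The reaction of the tert-butyl member is drawn as `CC[N+:2](=[CH2:3])[C-:6](C#N)[C:7](C(C)(C)C)=[O:9]>>CC[N:2]1[CH2:3][O:9][C:7](C(C)(C)C)=[C:6]1C#N`. The open-chain reactant carries a positive charge on N2 and a negative charge on C6. N2 is doubly bonded to the methylene carbon C3, and C6 is joined to N2, to a cyano group and to the carbonyl carbon C7. One new bond forms, C3-O9, linking the methylene end to the carbonyl oxygen. N2-C3 drops to a single bond, C7-O9 drops to a single bond, and C6-C7 rises to a double bond. The formal charges are gone in the product `CCN1COC(C(C)(C)C)=C1C#N`, which holds a five-membered ring of one nitrogen, one oxygen and three carbons.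

The four reactants differ in one place only: the group on C7, the carbon that also holds O9. This group is bonded to neither N2 nor C3. Three members branch at the attached carbon itself. In `[CH2:3]=[N+:2](CC)[C-:6](C#N)[C:7](=[O:9])C(C)(C)C` the tert-butyl group bears three methyl groups there, in `[CH2:3]=[N+:2](CC)[C-:6](C#N)[C:7](=[O:9])C1CCCC1` the cyclopentyl group is attached through a ring carbon, and in `[CH2:3]=[N+:2](CC)[C-:6](C#N)[C:7](=[O:9])C(OC)OC` the dimethoxymethyl group places two oxygens on that carbon. The fourth, `[CH2:3]=[N+:2](CC)[C-:6](C#N)[C:7](=[O:9])CC(C)C`, carries an isobutyl group, attached through a methylene carbon, with its branch point one atom removed from C7.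

How high is the barrier for these groups? Here the level is ωB97M-V/def2-TZVP//B3LYP-D3(BJ)/def2-SVP in the gas phase, energies are told in electronic energy and a barrier is measured from the reactant at its lowest located minimum, save where something else is named. The barrier in electronic energy above the reactant at its lowest located minimum at ωB97M-V/def2-TZVP//B3LYP-D3(BJ)/def2-SVP in the gas phase for the cyclopentyl member, 8.0 kcal/mol, is higher than that for the tert-butyl member, 5.8 kcal/mol. For the other pair, the barrier in electronic energy above the reactant at its lowest located minimum at ωB97M-V/def2-TZVP//B3LYP-D3(BJ)/def2-SVP in the gas phase for the dimethoxymethyl member, 6.7 kcal/mol, and that for the isobutyl member, 7.0 kcal/mol, are about the same. Over all four, the calculation finds a range of 2.2 kcal/mol between the lowest and the highest value of the barrier in electronic energy above the reactant at its lowest located minimum at ωB97M-V/def2-TZVP//B3LYP-D3(BJ)/def2-SVP in the gas phase in the series.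

Which other quantity changes from member to member? The reaction energy comes next. In rising order of the reaction energy in electronic energy between the reactant and the product, each at its lowest located minimum at ωB97M-V/def2-TZVP//B3LYP-D3(BJ)/def2-SVP in the gas phase: the tert-butyl member, -11.2 kcal/mol; the dimethoxymethyl member, -9.6 kcal/mol, and the isobutyl member, -9.1 kcal/mol, and the cyclopentyl member, -8.9 kcal/mol, about the same.

How far has the reaction come at the saddle point? For this question, bond orders are Wiberg bond orders in the IAO basis, at B3LYP-D3(BJ)/def2-SVP, and the transition state is early in all four members. What distance separates the two atoms of the new bond there? The optimised structures have C3-O9 at 2.00 Å at the transition state of the tert-butyl member and C3-O9 at 2.01 Å at the transition state of the cyclopentyl member. The remaining two have C3-O9 at 2.01 Å at the transition state of the dimethoxymethyl member and C3-O9 at 2.02 Å at the transition state of the isobutyl member.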